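What is the position of the saddle point along the path of this step, and where does that position stand among the steps of its class?

The answer begins at the reactant end of the path, before any bond has started to change. There the molecule is the left side of the reaction as drawn: `C[Si](C)(C)O[C@H:8]1[CH:9]=[N:4][CH2:3]1>>C[Si](C)(C)O/[CH:8]=[CH:9]/[N:4]=[CH2:3]`. As drawn, from left to right, this step is a four-electron ring opening of a 1-azetine.

The reactant is a four-membered ring of three carbon atoms and one nitrogen atom, with one double bond in the ring. Going round it, C8 is joined to C9, C9 to N4 by the double bond, N4 to C3, and C3 back to C8. C8 is the substituted ring carbon: it bears one hydrogen and the oxygen of a trimethylsilyloxy group, and its four different neighbours make it a stereocentre, drawn with one definite configuration. That oxygen is joined to a silicon atom with three methyl groups. C9 bears one hydrogen and stands next to C8. N4 bears neither hydrogen nor any group. C3 is a ring methylene with two hydrogens, and it also stands next to C8.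

The changes can be read from the two sides of the arrow. One bond breaks: C8-C3 breaks, and the ring is open. C8-C9 rises to a double bond. N4-C3 rises to a double bond. C9-N4 drops to a single bond. No new bond forms as drawn.

The product is an open chain in which the four reacting atoms run in the order C8, C9, N4, C3. C8 keeps its hydrogen and the trimethylsilyloxy group and now has three neighbours, so the stereocentre is gone. The C8-C9 double bond is drawn trans, with the oxygen on C8 and N4 on C9 on opposite sides. C3 is now a methylene end, joined to N4 alone among the heavy atoms. The oxygen-silicon bond and the three methyl groups appear unchanged on both sides of the arrow.

Energies are electronic, at B3LYP-D3(BJ)/def2-SVP in the gas phase, counted from the minimum at the reactant end of the path; how far a bond has come means the share made of its change in Wiberg bond order between the path's two ends. 24.6 kcal/mol is the barrier, -9.9 kcal/mol the reaction energy. At the saddle point C8-C3 measures 2.10 Å (bond order 0.55). There the breaking bond has come 46% of its way; in its class, 284 steps computed alike, the median is 46% and eight of ten lie between 44% and 50%: this step lies inside that span. Cut in two at their median reaction energy, -6.2 kcal/mol, these steps part so: the more downhill half has its saddle points at a median of 45%, the other half at 47%: in this class the bonds have come less far at the saddle points of the more downhill steps; this step is of the more downhill half. Three classes computed alike, in the order of their median reaction energies, each with that median and with the median of how far the bonds have come at its saddle points: 118 steps of the kind a 1,3-dipolar cycloaddition of a nitrile oxide to an alkyne: -76.2 kcal/mol, 18%; 299 steps of the kind a 1,3-dipolar cycloaddition of a sulfine (a thiocarbonyl oxide) to an alkene: -30.6 kcal/mol, 37%; this step's own class, 284 steps: -6.2 kcal/mol, 46%. At the more reliable ωB97M-V/def2-TZVP the median reaction energy for the 1,3-dipolar cycloaddition of a sulfine to an alkene would be about -27 kcal/mol in place of -30.6 kcal/mol.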